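`O[C@@H](C[C:6](CCc1ccccc1)=[O:3])c1ccccc1.[FeH2:5]<-1<-2(<-[P](C)(C)CC[NH:8]2CC[P:7]1(C)C)<-[C-]#[O+]`

A: The organic partner is a ketone, with O3 on C6. C6 carries a phenylethyl chain, and on its other side a methylene leading to a stereocentre that bears a hydroxyl and a phenyl ring. Where is it bound?

B: Here is the step: `O[C@@H](C[C:6](CCc1ccccc1)=[O:3])c1ccccc1.[FeH2:5]<-1<-2(<-[P](C)(C)CC[NH:8]2CC[P:7]1(C)C)<-[C-]#[O+]>>[FeH+:5]<-1<-2(<-[P:7](C)(C)CC[NH:8]1CC[P]2(C)C)<-[C-]#[O+].O[C@@H](C[C@@H:6](CCc1ccccc1)[O-:3])c1ccccc1`. At the start the two drawn molecules make up a single complex.

A: And what sits on the metal?

B: The ligands of Fe5 at the start include carbon monoxide and an amine pincer with two dimethylphosphino arms. Fe5 also carries H5a and H5b, N8 carries H8, and P7 is one of the phosphorus atoms on Fe5.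

A: What kind of step is this?

B: The step is a hydride transfer from iron to a carbonyl carbon, which gives an ion pair.

A: Which atoms take part?

B: As drawn, C6-H5a forms, and Fe5-H5a breaks. In the drawn end the ketone has become an alkoxide, C6 is a new stereocentre, the iron carries a positive charge, and H5b stays on Fe5.

A: On what footing do we read all this?

B: The source of both geometries and energies is OrbMol v2, a neural network potential. The complex was taken as a singlet throughout.

A: Then the shape at the three points. What about the reactant form?

B: No bond lengths are given for the start and the end, as too few were checked.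

A: How far has H5a travelled at the transition state?

B: C6-H5a is 1.63 Å in the transition state, and Fe5-H5a is 1.66 Å at the saddle.

A: Has O3 begun to reach for the hydrogen on N8 by then?

B: At the saddle point O3···H8 reads 1.89 Å. N8-H8 is 1.03 Å at the saddle point. O3-C6 stands at 1.25 Å at the transition state.

A: And the rest of the iron core?

B: Fe5-H5b is 1.55 Å at the saddle. Fe5-P7 comes to 2.19 Å at the saddle. At the saddle point Fe5-N8 reads 2.08 Å.

A: In the product form, does H5a leave Fe5 outright?

B: The drawing leaves it out, but at the end H5a is still held by Fe5 as well.

A: Does H8 cross over to O3 as well, and do the ions drift apart?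

B: At the end H8 is still on N8 and holds O3, and the two ions lie together as a pair.

A: Now the energies.

B: OrbMol v2 approximates ωB97M-V/def2-TZVPD, and a small network trained at that level on like steps corrected the electronic energies. The electronic energies hold no zero-point energy, while a hydrogen moves in this step. Barriers count from the starting minimum, in gas-phase electronic energy. The step takes a climb of 7.9 kcal/mol to the saddle point. Just one starting conformer and arrangement of the partners was followed.

A: Where does that leave the product form?

B: The step ends 4.3 kcal/mol above its start, and the ion pair has a return barrier of 3.6 kcal/mol.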